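In `C1COC([C:1]#[N+:5][S-:7])O1.CS[CH:3]=[CH2:2]>>CS[C@@H:3]1[S:7][N:5]=[C:1](C2OCCO2)[CH2:2]1`, the bonds to be made are C1-C2 and S7-C3, and the bonds to be reduced in order are C1-N5 and C2-C3. As drawn, from left to right, this step is a 1,3-dipolar cycloaddition of a nitrile sulfide to an alkene.

The nitrile sulfide is built on the chain of C1, N5 and S7: C1 is triple-bonded to N5, N5 carries a formal positive charge, and S7, the terminal atom, carries a formal negative charge. Beyond N5, C1 carries one substituent, a saturated five-membered ring of three carbons and two oxygens. This ring is attached through the carbon that stands between the two oxygens and bears one hydrogen. The other two ring carbons are methylene groups that link the oxygens to each other. The ring stands outside the bond changes, and the single bond between nitrogen and sulfur is present on both sides of the reaction.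

The alkene is methyl vinyl sulfide, in which C2 and C3 are joined by a double bond. C2 is a terminal methylene carbon with two hydrogens. C3 carries one hydrogen and the sulfur of the methylthio group, so the two ends of the alkene differ in what they bear. As drawn, C1 meets the unsubstituted end, C2, and S7 meets the sulfur-bearing end, C3.

The product is neutral and holds a new five-membered ring of S7, N5, C1, C2 and C3, with C1-N5 now a double bond and C2-C3 a single bond. C1 keeps the oxygen ring, and C3, now bonded to two sulfur atoms, is a stereocentre, drawn as one configuration.

Both barriers are electronic energies in the gas phase, counted from the complex of the two partners, on geometries from B3LYP-D3(BJ)/def2-SVP. A complex of the two molecules lies 11.4 kcal/mol below them at B3LYP-D3(BJ)/def2-SVP, and the saddle point 2.6 kcal/mol below them: counted from the separated molecules the barrier would be negative, so the barriers here count from the complex. The depth of the complex is no sharp number here: in a double-zeta basis close partners borrow each other's basis functions, and that lowers both the complex and the transition state by a few kcal/mol against the separated molecules. The barrier of this step: 8.8 kcal/mol at B3LYP-D3(BJ)/def2-SVP; 8.9 kcal/mol at B3LYP-D3(BJ)/def2-TZVP; the move, +0.1 kcal/mol. The class's own record, 667 steps computed alike: a median move of +0.7 kcal/mol, eight of ten from +0.1 kcal/mol to +1.1 kcal/mol: this step lies at the lower edge of that span. For a next step of this class computed alike: add the class's median to the barrier at B3LYP-D3(BJ)/def2-SVP and allow for 0.6 kcal/mol: in eight of ten or more of these steps the sum lay that near the barrier at B3LYP-D3(BJ)/def2-TZVP. This step's own sum, 9.5 kcal/mol, misses its barrier at B3LYP-D3(BJ)/def2-TZVP by 0.6 kcal/mol: within the allowance; with nothing added the two barriers lie 0.1 kcal/mol apart; this step is itself among the 667 steps counted.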